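Note to self: one saddle point, several numbers, so keep them apart. Start with the ring in `COC(=O)[c:3]1nc[cH:2][n:6][n:9]1`, which has six atoms. The ester group sits on C3, and C3 is bonded to N9 and to the ring nitrogen on its other side. C2 carries a hydrogen and is bonded to N6, and N6 and N9 are neighbours. In `COB(OC)[C:8]#[CH:4]` the boron with its two methoxy groups sits on C8, while C4 carries a hydrogen. The whole step as drawn is `COC(=O)[c:3]1nc[cH:2][n:6][n:9]1.COB(OC)[C:8]#[CH:4]>>COB(OC)[c:8]1[c:3](C(=O)OC)nc[cH:2][cH:4]1.[N:6]#[N:9]`. So C3-C8 and C2-C4 are new bonds, while C3-N9 and N6-C2 break.

The step drawn here, read from left to right, is a Diels-Alder reaction of a triazine or pyridazine with an alkyne in which dinitrogen leaves in the same kinetic step. From the saddle point the path followed at this level leads down to the aromatic ring and N2 and passes the bicyclic adduct's geometry without stopping at a minimum.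

How high is the saddle point, then, and what exactly does that number count? Convention for these notes: barriers are counted from the separated molecules; unless something else is named they are given in electronic energy, in the gas phase, at ωB97M-V/def2-TZVP//B3LYP-D3(BJ)/def2-SVP. On that count the step has a barrier in electronic energy above the separated molecules at ωB97M-V/def2-TZVP//B3LYP-D3(BJ)/def2-SVP in the gas phase that comes to 18.4 kcal/mol.

Now up the ladder of energy kinds, keeping the separated molecules as the zero. With zero-point energy the saddle point has a barrier in electronic energy with zero-point energy above the separated molecules at ωB97M-V/def2-TZVP//B3LYP-D3(BJ)/def2-SVP in the gas phase that comes to 19.6 kcal/mol. The enthalpy of activation is the heat content of the saddle point minus that of the starting molecules, with zero-point and thermal terms and the pressure-volume term included. Here the step shows a barrier in enthalpy above the separated molecules at ωB97M-V/def2-TZVP//B3LYP-D3(BJ)/def2-SVP in the gas phase that comes to 18.8 kcal/mol. Free energy comes next, with a barrier in free energy (harmonic, 1 atm) above the separated molecules at ωB97M-V/def2-TZVP//B3LYP-D3(BJ)/def2-SVP in the gas phase that comes to 35.1 kcal/mol. Another treatment of the low modes gives a barrier in free energy (low modes after Grimme, 1 atm) above the separated molecules at ωB97M-V/def2-TZVP//B3LYP-D3(BJ)/def2-SVP in the gas phase that comes to 34.9 kcal/mol. Another standard state gives a barrier in free energy (harmonic, 1 M) above the separated molecules at ωB97M-V/def2-TZVP//B3LYP-D3(BJ)/def2-SVP in the gas phase that comes to 33.2 kcal/mol. Using that standard state with the low modes after Grimme gives a barrier in free energy (low modes after Grimme, 1 M) above the separated molecules at ωB97M-V/def2-TZVP//B3LYP-D3(BJ)/def2-SVP in the gas phase that comes to 33.0 kcal/mol.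

What happens when the zero moves? The step then has a barrier in electronic energy above the complex of the two partners at ωB97M-V/def2-TZVP//B3LYP-D3(BJ)/def2-SVP in the gas phase that comes to 27.6 kcal/mol. In free energy the same starting point gives a barrier in free energy (harmonic, 1 atm) above the complex of the two partners at ωB97M-V/def2-TZVP//B3LYP-D3(BJ)/def2-SVP in the gas phase that comes to 30.6 kcal/mol. Counted from the complex of the two partners the barrier in electronic energy at B3LYP-D3(BJ)/def2-SVP in the gas phase is 13.2 kcal/mol higher than counted from the separated molecules. The depth of the complex is no sharp number here: in a double-zeta basis close partners borrow each other's basis functions, and that lowers both the complex and the transition state by a few kcal/mol against the separated molecules.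

Where does the step lead?

The step shows a -92.6 kcal/mol reaction energy in electronic energy between the minima at the two ends of the path at ωB97M-V/def2-TZVP//B3LYP-D3(BJ)/def2-SVP in the gas phase.

The calculation also has a -89.0 kcal/mol reaction energy in electronic energy between the minima at the two ends of the path at B3LYP-D3(BJ)/def2-SVP in the gas phase.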